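`O[C@@H:7]1[CH2:2][C@H:1](O)[CH2:9]1`

The bonds in question are C1-C9, C2-C7, C1-C2 and C7-C9 of the reaction `O[C@@H:7]1[CH2:2][C@H:1](O)[CH2:9]1>>O[CH:7]=[CH2:9].O[CH:1]=[CH2:2]`. In this step two carbon-carbon bonds break and two carbon-carbon single bonds become double bonds; the steps of its class, steps that start from one molecule, taken from two public data sets and computed anew, all share this pattern of bonds between the same elements. The class takes in which changing bonds share an atom and leaves out all else in a structure; in size the members go up to 10 non-hydrogen atoms. The reactant, `O[C@@H:7]1[CH2:2][C@H:1](O)[CH2:9]1`, is a cyclobutane diol, a single molecule with a ring of four carbons that runs C7, C2, C1, C9 and back to C7. C1 and C7 stand opposite each other in this ring. Each bears one hydroxyl group and one hydrogen, and each is drawn as a stereocentre. C2 and C9 are the two methylene carbons, and each of them is bonded to both C1 and C7. Every ring bond therefore joins a hydroxyl-bearing carbon to a methylene carbon. The ring opens at C1-C9 and at C2-C7, two opposite edges with no atom in common. C1-C2 and C7-C9, the other two edges, each rise to a double bond. Every ring carbon thus has a part in two changing bonds. At the saddle point, the reacting atoms C1, C2, C7 and C9 form a ring of four atoms. The products are two separate molecules of ethenol, `O[CH:7]=[CH2:9]` and `O[CH:1]=[CH2:2]`, in which C7 and C1 are each a doubly bonded carbon bearing a hydroxyl group and one hydrogen, and C9 and C2 are each a terminal methylene end. Counted from the minimum at the reactant end of the path: electronic energies, gas phase, geometries from B3LYP-D3(BJ)/def2-SVP throughout. 77.5 kcal/mol at B3LYP-D3(BJ)/def2-SVP, 83.7 kcal/mol at ωB97M-V/def2-TZVP: this step's barrier moves by +6.2 kcal/mol between the two. For that change the class's median is +4.6 kcal/mol over 67 steps computed alike; eight of ten lie between +2.3 kcal/mol and +6.7 kcal/mol; this step lies inside that span. For a next step computed alike expect the barrier at ωB97M-V/def2-TZVP within 2.3 kcal/mol of its barrier at B3LYP-D3(BJ)/def2-SVP plus the class's median: of the steps counted, eight of ten or more bear that out. This step's own barriers, 77.5 kcal/mol at B3LYP-D3(BJ)/def2-SVP and 83.7 kcal/mol at ωB97M-V/def2-TZVP, differ by 6.2 kcal/mol; once the median is added the distance is 1.6 kcal/mol (the sum: 82.1 kcal/mol): within the allowance. This step is itself among the 67 steps counted.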